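`c1ccc2c(c1)CCO[C@H]2[C@@H]1Cc2ccccc2[C:4]1=[O:3].[RuH:6]<-1<-2<-3<-4<-56(<-[NH2:1]CC[N]6S(C)(=O)=O)<-[c]6([cH]5[cH]1[c]4(C(C)C)[cH]2[cH]36)C`

The organic partner is an indanone, a ketone whose carbonyl carbon C4 sits in a five-membered ring fused to benzene, and the ring carbon beside C4 carries an isochroman group; the ketone is bound to no atom of the ruthenium complex drawn with it: `c1ccc2c(c1)CCO[C@H]2[C@@H]1Cc2ccccc2[C:4]1=[O:3].[RuH:6]<-1<-2<-3<-4<-56(<-[NH2:1]CC[N]6S(C)(=O)=O)<-[c]6([cH]5[cH]1[c]4(C(C)C)[cH]2[cH]36)C>>c1ccc2c(c1)CCO[C@H]2[C@@H]1Cc2ccccc2[C@@H:4]1[OH:3].[Ru:6]<-1<-2<-3<-4<-56([N](CC[NH:1]6)S(=O)(=O)C)<-[c]6(C(C)C)[cH]1[cH]5[c]2([cH]3[cH]46)C`. The source of both geometries and energies is a neural network potential, OrbMol v2. In the starting complex Ru6 carries cymene and a mesylated ethylenediamine. The diamine closes a five-membered ring on the metal, and Ru6 also carries the hydride H6, while N1 carries H1 and one further hydrogen. Arrows mark ligand atoms that lend electrons to the metal, and neighbouring carbons with arrows are held side-on as one unit. The drawing shows a transfer of two hydrogens, one from ruthenium and one from nitrogen, to a carbonyl group. By the drawing, C4-H6 and O3-H1 form while Ru6-H6 and N1-H1 break. The carbon beside C4 and the isochroman carbon attached to it are stereocentres that stay untouched, and C4 becomes a further stereocentre in the alcohol. This is a single step of the cycle, from a complex treated as already formed. The two molecules lie together as one complex at the start and at the end.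

In which arrangement do the partners meet? The aromatic ring on C4 faces the ring ligand of Ru6, and the opposite arrangement was not computed. Do the two hydrogens cross in one passage, or does the path halt after the first? The path runs through to the alcohol, and it is less sure that no ion pair, with the hydride alone moved, lies on the way behind a saddle point of its own. How far along are the two hydrogens at the top of the path? Bond lengths at the start and the end are left out, as too few were checked. At the transition state C4-H6 comes to 1.20 Å, and at the saddle point O3-H1 reads 1.30 Å. At the transition state Ru6-H6 is 1.94 Å, and N1-H1 is 1.19 Å at the saddle point. At the transition state O3-C4 reads 1.33 Å, and Ru6-N1 is 2.09 Å in the transition state. The angle Ru6-H6-C4 measures 152° in the transition state, and at the transition state the angle N1-H1-O3 comes to 168°. At the saddle point the hydride lies nearer to carbon than to the metal but still bridges both, and the proton is on the move.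

OrbMol v2 imitates ωB97M-V/def2-TZVPD, and a small network trained at that level on like steps corrected its electronic energies. Electronic energies contain no zero-point energy, and a hydrogen moves in this step. The zero is the first minimum, with gas-phase electronic energy. The step crosses a saddle point 21.5 kcal/mol above the start. One arrangement and conformer of the partners was followed, and a lower one is not ruled out. Counted from the start, the final form is 14.1 kcal/mol higher.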